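Start at the reactant end of the path, with the drawing itself: `C/[CH:4]=[N+:6]1/CCC(=O)[N-:7]1.C[N:2]=[CH2:3]>>C[C@H:4]1[N:6]2CCC(=O)[N:7]2[CH2:3][N:2]1C`. The step drawn here, read from left to right, is a 1,3-dipolar cycloaddition of an azomethine imine to an imine.

The azomethine imine is built on a five-membered ring with two adjacent nitrogens. N6 and N7 are these two nitrogens; a carbonyl group stands next to N7, and two methylene groups link that carbonyl group to N6. N6 carries the formal positive charge and a double bond out of the ring to C4, which bears a methyl group and one hydrogen. N7 carries the formal negative charge. In the imine, N2 bears a methyl group, C3 is a methylene end, and a double bond joins the two.

Reading across the drawing, two bonds form: C4-N2 and N7-C3. C4-N6 drops to a single bond, and N2-C3 drops to a single bond. The product as drawn has two five-membered rings that share one bond, and it carries no formal charges. Going round the new ring, the atoms are C4, N2, C3, N7 and N6.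

The setting, unless another is named: electronic energy, B3LYP-D3(BJ)/def2-SVP, the gas phase, with a barrier measured from the complex of the two partners. The transition state computed for this step is the exo one. By bond order is meant the Wiberg bond order in the IAO basis, by charge the IAO charge. The atoms to watch are C4 and N2 on one side, N7 and C3 on the other. Where do these pairs stand on the climb, and at what energy? In the calculation, at 26% of the stretch of the path in which the bonds change, the electronic energy at B3LYP-D3(BJ)/def2-SVP in the gas phase is 14.1 kcal/mol above the complex of the two partners, with C4-N2 at 2.41 Å (bond order 0.13), N7-C3 at 2.37 Å (0.15).

The next place to look is the transition state itself. Where does the transition state lie? On the computed path, the transition state comes at 54% of the stretch of the path in which the bonds change.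

How far have the two forming bonds come there? In the computed structure, the two forming bonds have made 43% of their change in bond order at the transition state, on average: by that measure (under 40% early, over 60% late) it is central; where it lies on the way, in per cent of the stretch, is another measure.

How high does it stand? The calculation has a barrier that comes to 21.4 kcal/mol in electronic energy above the complex of the two partners at B3LYP-D3(BJ)/def2-SVP in the gas phase, with a barrier that comes to 22.6 kcal/mol in electronic energy above the complex of the two partners at ωB97M-V/def2-TZVP//B3LYP-D3(BJ)/def2-SVP in the gas phase right beside it. The path runs in one stage.

Past the transition state, C4 and N2, N7 and C3 stay the atoms to watch. Where do they stand close to the far edge of the stretch? The calculation finds that at 99% of the stretch of the path in which the bonds change, the electronic energy at B3LYP-D3(BJ)/def2-SVP in the gas phase is 7.7 kcal/mol below the complex of the two partners, with C4-N2 at 1.52 Å (bond order 0.93), N7-C3 at 1.54 Å (0.92). By the calculation, the path goes on beyond the point at 99% of that stretch: the energy there is still 13.3 kcal/mol above the minimum at the product end of the path. The step as a whole has a reaction energy that comes to -21.0 kcal/mol in electronic energy between the minima at the two ends of the path at B3LYP-D3(BJ)/def2-SVP in the gas phase.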